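We start at the reactant end of the path, where every bond is still as drawn on our board: `C/[N+:4]([CH2-:7])=[CH:9]\C.CCC[C:2]#[C:1]C>>CCC[C:2]1=[C:1](C)[C@@H:9](C)[N:4](C)[CH2:7]1`.

The step drawn here, read from left to right, is a 1,3-dipolar cycloaddition of an azomethine ylide to an alkyne.

Let us take the left side slowly. In `C/[N+:4]([CH2-:7])=[CH:9]\C` the nitrogen N4 carries a formal positive charge and a methyl group. It is double-bonded to C9, which bears one hydrogen and a methyl group of its own, and single-bonded to C7, a methylene end with a formal negative charge. In `CCC[C:2]#[C:1]C` the triple bond joins C1, which bears a methyl group, to C2, which bears a propyl chain.

Now we read off what the drawing demands. Two bonds form, C9-C1 and C7-C2. We can see C7, N4 and C9 as a chain of three atoms and C1 and C2 as a pair, and the new bonds link the ends of the chain to the pair. C9-N4 drops to a single bond. C1-C2 is triple on the left and drawn double on the right, and the propyl chain and the methyl group stay on its two carbons. On the right, N4 is neutral, with three single bonds. The product is a ring of five atoms, with a stereocentre at C9.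

For the numbers we are about to use, the level is B3LYP-D3(BJ)/def2-SVP in the gas phase, the energies are given in electronic energy and a barrier is counted from the complex of the two partners, unless something else is named. By bond order is meant the Wiberg bond order in the IAO basis.

The atoms to watch are the pairs of the new bonds, C9 with C1 and C7 with C2. Once 1% of the stretch of the path in which the bonds change lies behind, the electronic energy at B3LYP-D3(BJ)/def2-SVP in the gas phase has come to 2.7 kcal/mol above the complex of the two partners; C9-C1 measures 2.91 Å (bond order 0.05), C7-C2 measures 2.88 Å (0.05).

Where does the transition state lie on this stretch? The transition state comes at 31% of the stretch of the path in which the bonds change.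

How high does it stand? For the saddle point the calculation gives a 4.6 kcal/mol barrier at B3LYP-D3(BJ)/def2-SVP in the gas phase, in electronic energy, above the complex of the two partners. Beside that barrier we write a 5.6 kcal/mol barrier at ωB97M-V/def2-TZVP//B3LYP-D3(BJ)/def2-SVP in the gas phase, in electronic energy, above the complex of the two partners.

How far have the two forming bonds come at that place? At the transition state the two forming bonds stand, on average, at 18% of their change in bond order; under 40% counts as early and over 60% as late, so it is early; the per cent of the stretch measures something else, the place on the way. Along the path the bonds change in one stage.

We go back to our two pairs, C9 with C1 and C7 with C2, now at the transition state. Once 31% of the stretch of the path in which the bonds change lies behind, the electronic energy at B3LYP-D3(BJ)/def2-SVP in the gas phase has come to 4.6 kcal/mol above the complex of the two partners; C9-C1 measures 2.57 Å (bond order 0.17), C7-C2 measures 2.50 Å (0.19).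

The path goes on beyond the point at 31% of that stretch: the energy there is still 77.3 kcal/mol above the minimum at the product end of the path. The whole step comes to a reaction energy of -72.7 kcal/mol at B3LYP-D3(BJ)/def2-SVP in the gas phase, in electronic energy, between the minima at the two ends of the path.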